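`C[C:9](=[O:7])[CH:5]=[C:10]=[O:3].C[Si](C)(C)[C:4]#[CH:2]`

O7-C2 and C10-C4 are the two bonds to be made in `C[C:9](=[O:7])[CH:5]=[C:10]=[O:3].C[Si](C)(C)[C:4]#[CH:2]>>C[Si](C)(C)[c:4]1[c:10](=[O:3])[cH:5][c:9](C)[o:7][cH:2]1`, and no bond breaks outright. The step drawn here, read from left to right, is a [4+2] cycloaddition of an alpha-oxoketene with an alkyne to a 4H-pyran-4-one.

What does each molecule bring to these bonds? The alpha-oxoketene is a chain of four carbons. Its methyl group stands on C9, which also carries the ketone oxygen O7 through a double bond. C9 is joined to C5, a carbon with one hydrogen. C5 is double-bonded to C10, and C10 is double-bonded to O3, the oxygen of the ketene end. The alkyne has its triple bond between C2 and C4. C2 carries one hydrogen and C4 carries the trimethylsilyl group.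

Which atom meets which? The ketone oxygen O7 bonds to C2, the alkyne carbon with the hydrogen. The ketene carbon C10 bonds to C4, the alkyne carbon with the silyl group.

What becomes of the bonds already there? O7-C9 drops to a single bond. C9-C5 rises to a double bond. C5-C10 drops to a single bond. C2-C4 drops from a triple to a double bond. O3 stands double-bonded on C10 on both sides of the arrow.

What is new in the product? It holds a six-membered ring of five carbons and one oxygen, closed by the two new bonds. O7 is now the ring oxygen, bonded to C2 and C9, and the silyl-bearing C4 is bonded to the carbonyl carbon C10.

The geometries come from B3LYP-D3(BJ)/def2-SVP; the barriers, electronic energies in the gas phase, count from the separated molecules. This step's barrier is 11.6 kcal/mol at B3LYP-D3(BJ)/def2-SVP and 15.8 kcal/mol at B3LYP-D3(BJ)/def2-TZVP: it moves by +4.2 kcal/mol. For that change the class's median is +3.4 kcal/mol over 127 steps computed alike; eight of ten lie between +2.9 kcal/mol and +4.1 kcal/mol; this step lies over the upper end of that span. The barrier at B3LYP-D3(BJ)/def2-SVP with the class's median added came within 0.7 kcal/mol of the barrier at B3LYP-D3(BJ)/def2-TZVP in eight of ten or more of these steps: allow for as much on a next step of the class. On this step itself 11.6 kcal/mol with the median added gives 15.0 kcal/mol, 0.8 kcal/mol from the 15.8 kcal/mol at B3LYP-D3(BJ)/def2-TZVP: outside that allowance; without the median added the miss is 4.2 kcal/mol; this step is itself among the 127 steps counted.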